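`FC(F)(F)c1cccc(/[CH:2]=[CH:6]\[CH2:1][O:8][CH:4]=[CH2:3])c1`

The question is how high the barrier of this step is, and which number "the barrier" stands for. C2 carries an aryl ring with a trifluoromethyl group on it, and C2 is doubly bonded to C6. C6 leads to the methylene carbon C1, which holds O8, and O8 holds the vinyl group made of C4 and C3. The reaction as drawn is `FC(F)(F)c1cccc(/[CH:2]=[CH:6]\[CH2:1][O:8][CH:4]=[CH2:3])c1>>FC(F)(F)c1cccc([C@@H:2]([CH2:3][CH:4]=[O:8])[CH:6]=[CH2:1])c1`. C3-C2 forms and O8-C1 breaks; C4-O8 rises to a double bond, C1-C6 rises to a double bond, C3-C4 drops to a single bond and C6-C2 drops to a single bond. The step drawn here, read from left to right, is a Claisen-type [3,3]-sigmatropic rearrangement of an allyl vinyl or allyl aryl ether, sulfide or amine. At the transition state the reacting atoms form a ring of six atoms, in the boat shape.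

From the structures one would expect the new carbonyl pi bond to be the main prize of the step. The forecaster reasoned that the aryl group would lose its conjugation on the way to the product, and that this would cost part of that gain. It reasoned that the same conjugation would favour the reactant over the transition state and nudge the barrier up. The forecaster thought the trifluoromethyl group should have a slight effect at most, perhaps raising the barrier by drawing electron density from C2. It expected the boat path to lie above the chair path.

What follows is electronic energy at ωB97M-V/def2-TZVP on geometries from B3LYP-D3(BJ)/def2-SVP in the gas phase, with each barrier counted from the reactant at its lowest located minimum, wherever nothing else is named. The bare climb to the saddle point comes out as a barrier of 41.1 kcal/mol at ωB97M-V/def2-TZVP//B3LYP-D3(BJ)/def2-SVP in the gas phase, in electronic energy, above the reactant at its lowest located minimum. The blind forecast of 34.0 kcal/mol for the barrier in electronic energy above the reactant at its lowest located minimum at ωB97M-V/def2-TZVP//B3LYP-D3(BJ)/def2-SVP in the gas phase proved 7.1 kcal/mol too low.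

The kind of energy can now change step by step. With zero-point energy the saddle point stands at a barrier of 38.9 kcal/mol at ωB97M-V/def2-TZVP//B3LYP-D3(BJ)/def2-SVP in the gas phase, in electronic energy with zero-point energy, above the reactant at its lowest located minimum. Next in the series comes a barrier of 38.8 kcal/mol at ωB97M-V/def2-TZVP//B3LYP-D3(BJ)/def2-SVP in the gas phase, in enthalpy, above the reactant at its lowest located minimum. The quantity that enters the rate of the step is the work needed to bring the reactant to the transition state at constant temperature and pressure. The harmonic treatment gives a barrier of 39.2 kcal/mol at ωB97M-V/def2-TZVP//B3LYP-D3(BJ)/def2-SVP in the gas phase, in free energy (harmonic, 1 atm), above the reactant at its lowest located minimum. A change of standard state gives a barrier of 39.2 kcal/mol at ωB97M-V/def2-TZVP//B3LYP-D3(BJ)/def2-SVP in the gas phase, in free energy (harmonic, 1 M), above the reactant at its lowest located minimum. A different treatment of the low modes gives a barrier of 39.1 kcal/mol at ωB97M-V/def2-TZVP//B3LYP-D3(BJ)/def2-SVP in the gas phase, in free energy (low modes after Grimme, 1 atm), above the reactant at its lowest located minimum. Both changes at once give a barrier of 39.1 kcal/mol at ωB97M-V/def2-TZVP//B3LYP-D3(BJ)/def2-SVP in the gas phase, in free energy (low modes after Grimme, 1 M), above the reactant at its lowest located minimum.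

The starting point of the count is a choice as well. The minimum at the reactant end of the path is a starting point of its own, and from it the calculation has a barrier of 40.5 kcal/mol at ωB97M-V/def2-TZVP//B3LYP-D3(BJ)/def2-SVP in the gas phase, in electronic energy, above the minimum at the reactant end of the path.

The step ends in `C=C[C@H](CC=O)c1cccc(C(F)(F)F)c1`. The step has a reaction energy of -15.9 kcal/mol at ωB97M-V/def2-TZVP//B3LYP-D3(BJ)/def2-SVP in the gas phase, in electronic energy, between the reactant and the product, each at its lowest located minimum. The blind forecast of -17.0 kcal/mol for the reaction energy in electronic energy between the reactant and the product, each at its lowest located minimum at ωB97M-V/def2-TZVP//B3LYP-D3(BJ)/def2-SVP in the gas phase proved 1.1 kcal/mol too low, which counts as a hit. The path has a reaction energy of -15.2 kcal/mol at ωB97M-V/def2-TZVP//B3LYP-D3(BJ)/def2-SVP in the gas phase, in electronic energy, between the minima at the two ends of the path. The geometry method gives a reaction energy of -12.9 kcal/mol at B3LYP-D3(BJ)/def2-SVP in the gas phase, in electronic energy, between the minima at the two ends of the path.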